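Take the step as drawn, `O=[C:7]([CH:2]=[N+:9]=[N-:8])[CH2:1]Cc1cccc(F)c1>>[N:8]#[N:9].O=[C:7]=[CH:2][CH2:1]Cc1cccc(F)c1`, and name its bonds: C1-C2 forms, and C1-C7 and C2-N9 break. C7-C2 rises to a double bond, and N9-N8 goes from the double bond drawn in the reactant to the triple bond of `[N:8]#[N:9]`. Now read the labels with me. C7 carries the oxygen and is bonded to C1 and to C2, and C2 carries N9. So the methylene carbon C1 moves across from C7 to C2, N9 and N8 leave as a molecule of nitrogen, and the organic product is `O=C=CCCc1cccc(F)c1`. The six-membered ring with its fluorine appears unchanged on both sides.

As drawn, from left to right, this step is a Wolff rearrangement.

What do you want to know about this step? How high is its saddle point? And when somebody quotes you "the barrier", which number is that, counted from where, and in what kind of energy? We will go through the possible answers one at a time.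

You need a convention to begin with: barriers are counted from the reactant at its lowest located minimum; unless something else is named they are given in electronic energy, in the gas phase, at ωB97M-V/def2-TZVP//B3LYP-D3(BJ)/def2-SVP.

So what is the bare number? The calculation starts you off with a barrier of 32.9 kcal/mol in electronic energy above the reactant at its lowest located minimum at ωB97M-V/def2-TZVP//B3LYP-D3(BJ)/def2-SVP in the gas phase.

Now let the molecule vibrate. What happens once zero-point energy enters? The step then comes out with a barrier of 29.2 kcal/mol in electronic energy with zero-point energy above the reactant at its lowest located minimum at ωB97M-V/def2-TZVP//B3LYP-D3(BJ)/def2-SVP in the gas phase.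

The enthalpy of activation is the difference in enthalpy between the saddle point and the reactant, so it carries the zero-point energy, the thermal energy of the molecules and a pressure-volume term on top of the electronic energy. Where does that put this step? You find a barrier of 29.9 kcal/mol in enthalpy above the reactant at its lowest located minimum at ωB97M-V/def2-TZVP//B3LYP-D3(BJ)/def2-SVP in the gas phase.

Then the free energy, taken in its harmonic form. In the calculation this step has a barrier of 27.9 kcal/mol in free energy (harmonic, 1 atm) above the reactant at its lowest located minimum at ωB97M-V/def2-TZVP//B3LYP-D3(BJ)/def2-SVP in the gas phase. You can also write that move as a shift: going from electronic energy to free energy (harmonic, 1 atm) at B3LYP-D3(BJ)/def2-SVP in the gas phase lowers the barrier, counted from the reactant at its lowest located minimum, by 5.0 kcal/mol.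

What about the low modes? Give them their own treatment and you have a barrier of 28.4 kcal/mol in free energy (low modes after Grimme, 1 atm) above the reactant at its lowest located minimum at ωB97M-V/def2-TZVP//B3LYP-D3(BJ)/def2-SVP in the gas phase.

And the standard state? Change it for the harmonic free energy and you get a barrier of 27.9 kcal/mol in free energy (harmonic, 1 M) above the reactant at its lowest located minimum at ωB97M-V/def2-TZVP//B3LYP-D3(BJ)/def2-SVP in the gas phase. Change it for the treated low modes as well and you reach a barrier of 28.4 kcal/mol in free energy (low modes after Grimme, 1 M) above the reactant at its lowest located minimum at ωB97M-V/def2-TZVP//B3LYP-D3(BJ)/def2-SVP in the gas phase.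

Where does the step lead? The path has a -32.2 kcal/mol reaction energy in electronic energy between the minima at the two ends of the path at ωB97M-V/def2-TZVP//B3LYP-D3(BJ)/def2-SVP in the gas phase. The calculation also finds a -21.7 kcal/mol reaction energy in electronic energy between the minima at the two ends of the path at B3LYP-D3(BJ)/def2-SVP in the gas phase.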